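A: Two bonds change in `n1c(oc2c1[n:3]cc(c2)Br)-c1c(ccc(c1)NC(c1occc1)=O)F.C=C[CH2:8][Br:9]>>c1(F)ccc(cc1-c1nc2[n+:3]([CH2:8]C=C)cc(Br)cc2o1)NC(=O)c1ccco1.[Br-:9]`: N3-C8 forms and C8-Br9 breaks.

B: Which atoms are those in the drawing?

A: N3 is the ring nitrogen of the substrate, and C8 is the methylene carbon of the allyl bromide, the carbon that carries Br9. In the product N3 bears the allyl group and a positive formal charge, and Br9 stands alone as bromide. The bromine on the ring of the substrate stays where it is. The change drawn is a displacement of halide from an alkyl halide by the ring nitrogen of a pyridine-type ring.

B: So one saddle point lies between the two sides. How high is it, and how many correct numbers can one quote for that height?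

A: To fix the terms: gas-phase electronic energy is meant, counted from the separate molecules, unless noted. Behind the coordinates and energies stands a neural network potential, OrbMol v2.

B: And the height itself?

A: The calculation finds a barrier of 28.1 kcal/mol above the isolated molecules, in electronic energy. The barrier rests on one starting conformer.

B: That is bare electronic energy. Which kind of energy comes next?

A: Free energy, with low modes after Grimme. In that treatment each vibration's entropy lies between that of a harmonic oscillator and that of a free rotor, and the softer the vibration, the closer to the rotor, while zero-point energy and enthalpy stay harmonic.

B: Which way does the number go, and how far?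

A: In free energy (low modes after Grimme, 298 K, 1 atm), the barrier from the separate molecules is 14.2 kcal/mol higher than in electronic energy. That places the saddle point at a barrier of 42.3 kcal/mol above the isolated molecules, in free energy.

B: Does the count have another zero?

A: Yes, and beside the first figure stands a barrier of 37.8 kcal/mol above the complex of both partners, in electronic energy.

B: How far apart do the two zeros lie?

A: Counting from the two partners' complex instead of the separate molecules puts 9.7 kcal/mol on the electronic barrier.

B: And that same zero in free energy?

A: Here the computation yields a barrier of 38.2 kcal/mol above the two partners' complex, in free energy. The potential was trained to match ωB97M-V in def2-TZVPD.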